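Start with the drawing: `C[C:5]1(C)[CH2:1][C:6](=O)[N:4]1c1ccccc1F>>C[C:5](C)=[CH2:1].O=[C:6]=[N:4]c1ccccc1F`. I read the reactant atom by atom. It is a four-membered ring with one nitrogen in it. C5 carries two methyl groups, and it has no hydrogen. C1 is a methylene carbon, bonded to C5 and to C6. C6 is the carbonyl carbon, with its oxygen outside the ring. N4 is bonded to both C5 and C6, and it carries a phenyl ring with one fluorine on the carbon next to the point of attachment.

As drawn, from left to right, this step is a [2+2] cycloreversion of a beta-lactam to an alkene and an isocyanate.

Now the bookkeeping. On the right stand two molecules, and I sort the atoms between them. C1 and C5 go into the alkene, with the two methyl groups on C5. N4, C6 and the carbonyl oxygen go into the isocyanate. The fluorophenyl group stays on N4. Two bonds must break: C1-C6 and C5-N4. Those two bonds tie the fragments to each other. C1-C5 rises to a double bond. N4-C6 rises to a double bond.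

I fix my terms now. Unless something else is named, an energy here is an electronic energy at B3LYP-D3(BJ)/def2-SVP in the gas phase and a barrier is counted from the minimum at the reactant end of the path. Also, by bond order is meant the Wiberg bond order in the IAO basis, by charge the IAO charge.

I walk from the reactant end. The atoms to watch are C5 and N4, and then C1 and C6. At 25% of the stretch of the path in which the bonds change, the electronic energy at B3LYP-D3(BJ)/def2-SVP in the gas phase is 29.1 kcal/mol above the minimum at the reactant end of the path, with C1-C6 at 1.54 Å (bond order 0.91), C5-N4 at 1.97 Å (0.65).

Next I want the saddle point. Where does the transition state lie? 67% of the stretch of the path in which the bonds change lies before the transition state. At the transition state the two breaking bonds stand, on average, at 68% of their change in bond order; under 40% counts as early and over 60% as late, so it is late; the per cent of the stretch measures something else, the place on the way.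

I commit to the height now. The climb comes out as a 46.1 kcal/mol barrier above the minimum at the reactant end of the path, in electronic energy at B3LYP-D3(BJ)/def2-SVP in the gas phase. Next to it stands a 48.5 kcal/mol barrier above the minimum at the reactant end of the path, in electronic energy at ωB97M-V/def2-TZVP//B3LYP-D3(BJ)/def2-SVP in the gas phase.

I still have two bonds to separate. Do C5-N4 and C1-C6 change together or one after the other? Along the path C1-C6 lags behind C5-N4. I put a place on each of them. C5-N4 is half changed at 42% of the stretch of the path in which the bonds change, and C1-C6 is half changed at 69% of that stretch.

Beyond the saddle point I keep my eye on C5-N4 and C1-C6. At 76% of the stretch of the path in which the bonds change, the electronic energy at B3LYP-D3(BJ)/def2-SVP in the gas phase is 44.4 kcal/mol above the minimum at the reactant end of the path, with C1-C6 at 1.99 Å (bond order 0.35), C5-N4 at 2.45 Å (0.02).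

At 76% of that stretch the path is not yet at its end: the energy there lies 28.6 kcal/mol above the minimum at the product end of the path. The step carries a reaction energy of 15.8 kcal/mol between the minima at the two ends of the path, in electronic energy at B3LYP-D3(BJ)/def2-SVP in the gas phase.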